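Start with what sits on the atoms that must react. The azide `C=C[N:5]=[N+:7]=[N-:6]` has a vinyl group on N5, the nitrogen at one end of the chain; N7 stands in the middle, and N6, at the other end, carries nothing. The alkene `CO[C:1](C)=[CH2:2]` has both a methoxy group and a methyl group on C1, and C2 is a bare methylene end. Each partner thus has one end with substituents and one end without. Either end of the azide can bond to either end of the alkene, and that gives a fork with two branches.

One branch puts the substituted carbon at the terminal nitrogen: `C=C[N:5]=[N+:7]=[N-:6].CO[C:1](C)=[CH2:2]>>C=C[N:5]1[N:7]=[N:6][C@@:1](C)(OC)[CH2:2]1`. Here N5-C2 forms and N6-C1 forms. The other branch puts the substituted carbon at the substituted nitrogen: `C=C[N:5]=[N+:7]=[N-:6].CO[C:1](C)=[CH2:2]>>C=C[N:5]1[N:7]=[N:6][CH2:2][C@:1]1(C)OC`. Here N5-C1 forms and N6-C2 forms. On both branches the alkene bond between C1 and C2 drops to a single bond, and so does the azide bond between N5 and N7. A ring of five atoms closes, made of the three nitrogens and the two alkene carbons, with the vinyl group still on N5. The two products, `C=C[N:5]1[CH2:2][C@:1](C)(OC)[N:6]=[N:7]1` and `C=C[N:5]1[N:7]=[N:6][CH2:2][C@:1]1(C)OC`, differ in where the carbon with the methoxy group sits in that ring: next to N6 in one, next to N5 in the other.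

The forecaster reasoned that the methoxy group would make the alkene a strong electron donor. It reasoned that C2 would be the nucleophilic carbon and that C1 would be the electrophilic end. The forecaster thought that the electrophilic end of the azide would be N6 and that electron density would gather on N5. The forecaster reasoned that matching nucleophile to electrophile would mean C2 bonding to N6 and C1 bonding to N5. The forecaster judged that the path with the substituted carbon at the substituted nitrogen would have the lower barrier. The forecaster guessed a size for that gap as well.

Unless the sentence names something else, read every energy as electronic energy at ωB97M-V/def2-TZVP on geometries from B3LYP-D3(BJ)/def2-SVP in the gas phase and every barrier as measured from the separated molecules. Turning to the two barriers, the blind forecast that the substituted carbon at substituted nitrogen path would have the lower barrier holds: the barrier in electronic energy above the separated molecules at ωB97M-V/def2-TZVP//B3LYP-D3(BJ)/def2-SVP in the gas phase on the substituted carbon at substituted nitrogen path, 20.9 kcal/mol, is lower than that on the substituted carbon at terminal nitrogen path, 27.7 kcal/mol. Side by side, the barrier in electronic energy above the separated molecules at ωB97M-V/def2-TZVP//B3LYP-D3(BJ)/def2-SVP in the gas phase of the substituted carbon at terminal nitrogen path lies 6.8 kcal/mol above that of the substituted carbon at substituted nitrogen path. On the size of that gap, the blind forecast of 4.0 kcal/mol for the gap by which the substituted carbon at substituted nitrogen path would lie below the other, both barriers taken in electronic energy above the separated molecules at ωB97M-V/def2-TZVP//B3LYP-D3(BJ)/def2-SVP in the gas phase, came out 2.8 kcal/mol too small. The substituted carbon at substituted nitrogen path is favoured over the substituted carbon at terminal nitrogen path, of the paths computed. For comparison, the barrier in electronic energy above the separated molecules at B3LYP-D3(BJ)/def2-SVP in the gas phase on the substituted carbon at substituted nitrogen path, 13.6 kcal/mol, is lower than that on the substituted carbon at terminal nitrogen path, 20.3 kcal/mol.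

Now the two products. The reaction energy in electronic energy between the separate, relaxed molecules of the two sides at ωB97M-V/def2-TZVP//B3LYP-D3(BJ)/def2-SVP in the gas phase on the substituted carbon at substituted nitrogen path, -31.3 kcal/mol, and that on the substituted carbon at terminal nitrogen path, -30.8 kcal/mol, are about the same.

Next come the saddle points. At each transition state the reacting atoms form a ring of five atoms. By bond order is meant the Wiberg bond order in the IAO basis, by charge the IAO charge, at B3LYP-D3(BJ)/def2-SVP. The transition state is early in both paths. On how far the new bonds have come, the mean share of their change in bond order that the two forming bonds have made at the transition state of the substituted carbon at substituted nitrogen path, 34%, and that at the transition state of the substituted carbon at terminal nitrogen path, 34%, are about the same. A separate question is how evenly the two forming bonds share that progress. The synchronicity at the transition state of the substituted carbon at terminal nitrogen path, 0.98, is larger than that at the transition state of the substituted carbon at substituted nitrogen path, 0.70. At the transition state of the substituted carbon at substituted nitrogen path, N6-C2 is further along than N5-C1.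

Then the charges, atom by atom, starting at the bare end of the azide. The charge on N6 at the transition state of the substituted carbon at terminal nitrogen path, -0.20 e, is more negative than that at the transition state of the substituted carbon at substituted nitrogen path, -0.16 e. The two alkene carbons carry 0.28 e on C1 at the transition state of the substituted carbon at substituted nitrogen path and -0.35 e on C2. On the other branch the same two carbons carry 0.21 e on C1 at the transition state of the substituted carbon at terminal nitrogen path and -0.28 e on C2. That leaves the nitrogen with the vinyl group. The charge on N5 at the transition state of the substituted carbon at substituted nitrogen path, -0.24 e, is more negative than that at the transition state of the substituted carbon at terminal nitrogen path, -0.16 e.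

Does the barrier go along with the charge on N5 in this pair?

In this pair the lower barrier in electronic energy above the separated molecules at ωB97M-V/def2-TZVP//B3LYP-D3(BJ)/def2-SVP in the gas phase goes with the more negative charge on N5 at the transition state.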